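`CC[C:7]#[N+:6][O-:9].CC[C:1]#[C:3]C`

The bonds to be made start from C7 and O9 of `CC[C:7]#[N+:6][O-:9]` and end on C1 and C3 of `CC[C:1]#[C:3]C`, and no bond is drawn as breaking. Before anything else, a sceptic reads the drawing. C7 carries an ethyl group and is bonded to N6, and N6 is bonded to O9, with a positive formal charge on N6 and a negative one on O9. In the other reactant C1 and C3 share a triple bond; C1 carries an ethyl group and C3 a methyl group. Two bonds have to form, then, but the drawing leaves open which carbon of the triple bond goes to C7 and which goes to O9.

That choice is the whole fork. Path 2 is `CC[C:7]#[N+:6][O-:9].CC[C:1]#[C:3]C>>CC[c:7]1[n:6][o:9][c:3](C)[c:1]1CC`: C7-C1 forms and O9-C3 forms, and the methyl group ends up on the ring carbon bonded to oxygen. Path 1 is `CC[C:7]#[N+:6][O-:9].CC[C:1]#[C:3]C>>CC[c:7]1[n:6][o:9][c:1](CC)[c:3]1C`: C7-C3 forms and O9-C1 forms, and there an ethyl group stands on the ring carbon bonded to oxygen. Each product holds a ring of five atoms, and in each C7-N6 and the former triple bond between C1 and C3 are drawn as ring bonds.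

What has to be known? Where the new bonds stand at each transition state, what barrier each path has from the common zero, and whether those barriers tell the two paths apart at all.

Begin with the geometry, and with path 2. How long are the new bonds at its saddle point? The optimised structure has 2.25 Å for C7-C1 and 2.35 Å for O9-C3 at the transition state of path 2. The same question goes to path 1, with the partners of C7 and O9 exchanged. Its saddle point shows 2.24 Å for C7-C3 and 2.35 Å for O9-C1 at the transition state of path 1. On both paths the reacting atoms form a ring of five atoms at the transition state.

Lengths say nothing about energy, and the energy has to be fixed by convention. Here, what follows is electronic energy at ωB97M-V/def2-TZVP on geometries from B3LYP-D3(BJ)/def2-SVP in the gas phase, with each barrier counted from the separated molecules, wherever nothing else is named. What, then, has each path to pass? In the calculation, the barrier in electronic energy above the separated molecules at ωB97M-V/def2-TZVP//B3LYP-D3(BJ)/def2-SVP in the gas phase on path 1, 17.1 kcal/mol, and that on path 2, 16.8 kcal/mol, are about the same. How wide is the gap as one figure? Computed directly, the barrier in electronic energy above the separated molecules at ωB97M-V/def2-TZVP//B3LYP-D3(BJ)/def2-SVP in the gas phase of path 2 and that of path 1 lie 0.3 kcal/mol apart, which counts as about the same. Does a gap of that size name one path? Path 2 and path 1 lie too close to name a winner.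

Is there anything at the saddle points that sets them apart? To ask that, progress needs a definition: by bond order is meant the Wiberg bond order in the IAO basis, at B3LYP-D3(BJ)/def2-SVP. How do the two paths compare in what the forming bonds have done? The two paths are about the same in the mean share of their change in bond order that the two forming bonds have made and the synchronicity, all at the transition state. A narrower question remains for path 1: do its two new bonds stand at the same stage, or has one of them run on? At the transition state of path 1, C7-C3 and O9-C1 are about equally far along. And where on the way from reactants to products do the saddle points lie? The transition state is early in both paths.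

The products still have to be checked: does the exchange of ethyl and methyl on the ring show in the reaction energy? The reaction energy in electronic energy between the separate, relaxed molecules of the two sides at ωB97M-V/def2-TZVP//B3LYP-D3(BJ)/def2-SVP in the gas phase on path 1, -82.7 kcal/mol, and that on path 2, -82.7 kcal/mol, are about the same. One test remains for a doubter, the barriers taken from the energies of the geometry calculation itself. The barrier in electronic energy above the separated molecules at B3LYP-D3(BJ)/def2-SVP in the gas phase on path 1, 12.9 kcal/mol, and that on path 2, 12.6 kcal/mol, are about the same.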